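`C[C:9]#[N+:2][S-:3].C[C:5]1=[CH:1]CCCC1=O`

Which bonds have to be made and broken among C9, N2, S3, C5 and C1? Look at the reaction as drawn: `C[C:9]#[N+:2][S-:3].C[C:5]1=[CH:1]CCCC1=O>>C[C:9]1=[N:2][S:3][C@@H:1]2CCCC(=O)[C@:5]12C`. As drawn, from left to right, this step is a 1,3-dipolar cycloaddition of a nitrile sulfide to an alkene.

What are you looking at on the left? One molecule is acetonitrile sulfide, a short chain: a methyl group sits on C9, C9 is triple-bonded to N2, and N2 is bonded to the terminal S3. The formal charges are plus on N2 and minus on S3. The other molecule is a six-membered cyclic ketone with one ring double bond, C5-C1. C5 carries a methyl group and is bonded to the carbonyl carbon, while C1 carries one hydrogen and is bonded to a ring methylene.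

And what is new on the right? C9-C5 forms, and S3-C1 forms. No bond is cut outright: C5-C1 drops to a single bond, and C9-N2, triple on the left, is drawn double on the right. N2 and S3 carry no formal charge in the product. You now have one bicyclic molecule, in which a five-membered ring containing one nitrogen and one sulfur is fused to the six-membered ketone ring. The two rings share C5 and C1.

Only the level of the energy changes: the geometries are those of B3LYP-D3(BJ)/def2-SVP; a reaction energy is the difference between the separate, relaxed molecules of the two sides; the comparison is of electronic energies in the gas phase. From M06-2X/def2-TZVP to ωB97M-V/def2-TZVP this step's reaction energy goes from -38.8 kcal/mol to -45.2 kcal/mol: a shift of -6.4 kcal/mol. Among the 792 steps counted for this class, shifts run from -6.6 kcal/mol to -5.3 kcal/mol in eight cases of ten, with a median of -6.0 kcal/mol; this step is among those counted and lies inside that span. For a further step of this class, take 6.0 kcal/mol off its reaction energy at M06-2X/def2-TZVP to estimate the one at ωB97M-V/def2-TZVP, give or take 0.7 kcal/mol (how far the span above reaches from its median); what the margin covers is the shift's spread among the counted steps, not the error of either level. For this step the rule yields -38.8 kcal/mol less 6.0 kcal/mol, that is -44.8 kcal/mol, against -45.2 kcal/mol at ωB97M-V/def2-TZVP, a gap of 0.4 kcal/mol, inside the margin.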